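Start with what you can read off the drawing, the groups on and next to the reacting atoms: `CC(=O)[C:3](/[CH:1]=[N:8]/C)=[C:7](C)[CH3:6]>>CC(=O)/[C:3](=[CH:1]/[NH:8]C)[C:7](C)=[CH2:6]`. As drawn, from left to right, this step is a [1,5] sigmatropic shift of hydrogen from a methyl group, cis to the imine carbon and facing the lone pair of nitrogen, to the nitrogen of a 1-azadiene, giving a dienamine.

What is the reactant? It is an imine. Its carbon, C1, carries one hydrogen and is joined to C3, an alkene carbon that also bears an acetyl group. N8 carries a methyl group and stands in a double bond to C1. The other alkene carbon, C7, bears two methyl groups: C6 is one of them, and the second has no label. Where is the hydrogen that reacts? H6 sits on C6 on the left of the arrow and on N8 on the right. What is gone on the product side? H6-C6 breaks. What is new there? H6-N8 forms. H6 passes from carbon to nitrogen. C1-N8 drops to a single bond, and C7-C3 drops to a single bond. C3-C1 rises to a double bond, and C6-C7 rises to a double bond. What do you have on the right, then? You have a dienamine. N8 is now an amine nitrogen, bonded to the former H6, its methyl group and C1. C6 is a terminal methylene group on C7.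

The comparison is of electronic energies in the gas phase; reaction energies are differences between the reactant and the product, each at its lowest located minimum; both levels are run on one set of geometries, from B3LYP-D3(BJ)/def2-SVP. For this step the calculation gives a reaction energy of -3.2 kcal/mol at M06-2X/def2-TZVP and of -2.3 kcal/mol at ωB97M-V/def2-TZVP: the reaction energy shifts by +0.9 kcal/mol. Over 193 counted steps of this class, shifts run from +0.6 kcal/mol to +1.5 kcal/mol in eight cases of ten, with a median of +1.1 kcal/mol; this step, one of those counted, lies inside that span. On a further step of the class, add 1.1 kcal/mol to its reaction energy at M06-2X/def2-TZVP to estimate the one at ωB97M-V/def2-TZVP, usually to within 0.5 kcal/mol (how far that span reaches from its median); the margin is on the shift between the two levels alone, not on how accurate either level is. Worked on this step, -3.2 kcal/mol plus 1.1 kcal/mol makes -2.1 kcal/mol, against -2.3 kcal/mol at ωB97M-V/def2-TZVP, a gap of 0.2 kcal/mol, inside the margin; the rule aside, 0.9 kcal/mol separates the value at M06-2X/def2-TZVP from the value at ωB97M-V/def2-TZVP.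

How often such an estimate holds was counted on some computed cases of the class; for further cases it may hold less often.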